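The forecaster could see the two drawn molecules, the product, and the bonds that change; it could see no energy, no distance and no bond order. What the structures show is this: partner A is `C[C:7](=[O:1])[CH:6]=[C:2]=[O:10]`, which bears O1, C2, C6, C7 and O10, and partner B is `C/[CH:4]=[N:3]/c1ccccc1`, which bears N3 and C4. In the product `C[C:7]1=[CH:6][C:2](=[O:10])[N:3](c2ccccc2)[C@@H:4](C)[O:1]1` the atoms O1, C7, C6, C2, N3 and C4 make up a six-membered ring. To reach it, O1-C4 forms and C2-N3 forms, and no bond of the drawn reactants is broken outright. In the drawings, C7-C6 rises to a double bond, while O1-C7, C2-C6 and N3-C4 each drop to a single bond. The whole labelled reaction is `C[C:7](=[O:1])[CH:6]=[C:2]=[O:10].C/[CH:4]=[N:3]/c1ccccc1>>C[C:7]1=[CH:6][C:2](=[O:10])[N:3](c2ccccc2)[C@@H:4](C)[O:1]1`.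

The forecaster reasoned that C2 would be a strongly electrophilic centre. It thought that N3 would be the nucleophilic end of the imine, and that the phenyl group would leave the lone pair on nitrogen free. It therefore expected donation from the nitrogen lone pair into C2 to govern the approach. The bond between C2 and N3 should then have come a good way at the saddle point, and the forecaster pictured the closure between O1 and C4 as still distant there. C4 was thought to become electrophilic only as nitrogen donates. The forecaster argued that an addition of this kind to so reactive a carbon should cost only a small barrier. It inferred that the long second bond would place the saddle point early on the path.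

The geometry of the optimised saddle point comes first. Along the nitrogen-carbon contact the structure has a C2-N3 distance of 2.30 Å at the transition state, against a C2-N3 distance of 1.40 Å at the product end of the path. On that contact, the blind forecast of 1.85 Å for C2-N3 at the transition state is 0.45 Å shorter than the calculated value. The oxygen-carbon contact stands at an O1-C4 distance of 2.88 Å, to be set beside an O1-C4 distance of 1.43 Å at the product end of the path. The blind forecast of 2.60 Å for O1-C4 at the transition state is 0.28 Å shorter than the calculated value.

How far the bonding itself has come is a separate question, and it needs a definition: by bond order is meant the Wiberg bond order in the IAO basis, by charge the IAO charge, at B3LYP-D3(BJ)/def2-SVP. In these terms, the bond order of O1-C4 at the transition state, 0.00, is smaller than that of C2-N3, 0.17. Counted as progress, C2-N3 has made 15% of its change in bond order at the transition state, and O1-C4 has made 0% of its change in bond order. Across both, on average the two forming bonds stand at 7% of their change in bond order. Regarding the position of the saddle point on the path, the blind forecast that the transition state would be early holds: the transition state is early.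

The energies need their convention stated once: unless something else is named, an energy here is an electronic energy at M06-2X/def2-TZVP on geometries from B3LYP-D3(BJ)/def2-SVP in the gas phase, and a barrier is counted from the separated molecules. The step as a whole has a reaction energy in electronic energy between the separate, relaxed molecules of the two sides at M06-2X/def2-TZVP//B3LYP-D3(BJ)/def2-SVP in the gas phase that comes to -36.3 kcal/mol. A split of the saddle-point energy into contributions of the two molecules is available at the level of the geometry: the 8.5 kcal/mol of electronic energy to distort partner A, the 0.7 kcal/mol of electronic energy to distort partner B and the electronic interaction energy of -15.6 kcal/mol between them add up to the barrier of -6.4 kcal/mol in electronic energy above the separated molecules at B3LYP-D3(BJ)/def2-SVP in the gas phase. With the geometries kept the same, the barrier in electronic energy above the separated molecules in the gas phase, always with the saddle point and the minima on both sides as optimised at B3LYP-D3(BJ)/def2-SVP, comes to -6.4 kcal/mol at B3LYP-D3(BJ)/def2-SVP, -2.2 kcal/mol at B3LYP-D3(BJ)/def2-TZVP, -0.9 kcal/mol at ωB97M-V/def2-TZVP, -3.8 kcal/mol at ωB97X-D/def2-SVP and -0.2 kcal/mol at M06-2X/def2-TZVP. For the height of the saddle point, the blind forecast of 9.0 kcal/mol for the barrier in electronic energy above the separated molecules at M06-2X/def2-TZVP//B3LYP-D3(BJ)/def2-SVP in the gas phase lies 9.2 kcal/mol over the calculated value.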